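The question is which bonds change in the step `c1coc([C@H:1]2[C@H:11]3[CH:3]=[CH:8][C@H:7]([CH:2]=[CH:9]3)[CH2:4]2)c1>>[cH:8]1[cH:3][cH:11][cH:9][cH:2][cH:7]1.c1coc([CH:1]=[CH2:4])c1`, between which atoms, and what the calculation says of its barrier. The step drawn here, read from left to right, is a retro-Diels-Alder loss of an alkene from a bicyclooctadiene to an arene.

C1 carries a furan ring, joined through the ring carbon next to the oxygen, and one hydrogen. Next to it stands C4, a methylene carbon with two hydrogens and no other group. C1 and C4 make up the saturated two-carbon bridge of `c1coc([C@@H:1]2[CH2:4][C@H:7]3[CH:2]=[CH:9][C@@H:11]2[CH:3]=[CH:8]3)c1`. The bridgehead C11 is bonded to C1, the bridgehead C7 is bonded to C4, and each bridgehead bears one hydrogen. Two further bridges of two carbons link C11 and C7: one runs through C3 and C8, with a double bond C3-C8, and the other through C9 and C2, with a double bond C2-C9. The atoms C11, C3, C8, C7, C2 and C9 form a six-membered ring that holds both double bonds.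

Two bonds break: C11-C1 and C7-C4, the two bonds that tie the saturated bridge to the bridgeheads. C4-C1 rises to a double bond, the vinyl group of `[CH2:4]=[CH:1]c1ccco1`; C1 keeps the furan ring and one hydrogen, and C4 is a methylene end with two hydrogens. In the six-membered ring, C11-C3, C11-C9, C8-C7 and C7-C2 gain double-bond character, and C3-C8 and C2-C9 become ring bonds of the same drawn kind as these four in `c1ccccc1`, benzene. Each of its six carbons bears one hydrogen.

In this class one molecule passes through the saddle point; level, geometries and harmonic frequencies: B3LYP-D3(BJ)/def2-SVP, gas phase; both barriers count from the reactant at its lowest located minimum. Vibrations keep half a quantum each even at absolute zero: the zero-point energy; its change on the way to the saddle point goes into the barrier. In electronic energy 23.1 kcal/mol, with zero-point energy 20.6 kcal/mol: this reaction's correction comes to -2.5 kcal/mol. Over 113 counted reactions of the class: a median of -2.7 kcal/mol, -3.0 kcal/mol to -2.5 kcal/mol for four in five. A margin of 0.3 kcal/mol around the electronic barrier less 2.7 kcal/mol took in at least four in five of these reactions: keep it for a further reaction. Here: 23.1 kcal/mol less 2.7 kcal/mol leaves 20.4 kcal/mol, against 20.6 kcal/mol computed: 0.2 kcal/mol apart, inside the margin. B3LYP-D3(BJ)/def2-SVP puts this step's electronic barrier too low: on the same geometries ωB97M-V/def2-TZVP gives 32.4 kcal/mol.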